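The five-membered ring of `CO[B:6](OC)[C@@H:5]1[CH:8]=[CH:3][CH:2]=[C:4]1C#N` holds one saturated carbon, C5, which bears a dimethoxyboryl group and one hydrogen. On one side of C5 stands C4, which bears the cyano group and is joined to C2 by a double bond. On the other side stands C8, which bears hydrogen and is joined to C3 by a double bond. Boron can leave C5 for either neighbour, and B6-C5 breaks on both routes.

The shift away from the group is drawn as `CO[B:6](OC)[C@@H:5]1[CH:8]=[CH:3][CH:2]=[C:4]1C#N>>CO[B:6](OC)[C@H:8]1[CH:5]=[C:4](C#N)[CH:2]=[CH:3]1`. Its product is `CO[B:6](OC)[C@@H:8]1[CH:3]=[CH:2][C:4](C#N)=[CH:5]1`. On this route B6-C8 forms, C5-C4 rises to a double bond, C3-C2 rises to a double bond, C8-C3 drops to a single bond and C2-C4 drops to a single bond. The cyano group stays on a ring double bond. The shift onto the substituted carbon is drawn as `CO[B:6](OC)[C@@H:5]1[CH:8]=[CH:3][CH:2]=[C:4]1C#N>>CO[B:6](OC)[C@:4]1(C#N)[CH:5]=[CH:8][CH:3]=[CH:2]1`. Its product is `CO[B:6](OC)[C:4]1(C#N)[CH:5]=[CH:8][CH:3]=[CH:2]1`. On this route B6-C4 forms, C5-C8 rises to a double bond, C2-C3 rises to a double bond, C4-C2 drops to a single bond and C3-C8 drops to a single bond. C4 ends as a saturated ring carbon that carries both boron and the cyano group.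

The forecaster reasoned that boron would act as the electrophilic partner in a bridge between two adjacent carbons. The receiving carbon should be electron-rich for the transition state to be low. The cyano group was expected to draw electron density from C4 and make it the poorer acceptor. A shift onto C4 would also take the cyano group out of conjugation, and the transition state leading there should feel that loss. The shift to C8 should avoid all of this, and its product would keep the cyano group conjugated. The forecaster expected that the shift away from the group would have the lower barrier. The forecaster judged that the substituent would only perturb the bridging geometry, and that the margin would be clear but modest.

The level is ωB97M-V/def2-TZVP//B3LYP-D3(BJ)/def2-SVP in the gas phase and the energies are given in electronic energy, unless something else is named; a barrier is counted from the reactant at its lowest located minimum. The blind forecast that the shift away from the group path would have the lower barrier holds: the barrier in electronic energy above the reactant at its lowest located minimum at ωB97M-V/def2-TZVP//B3LYP-D3(BJ)/def2-SVP in the gas phase on the shift onto the substituted carbon path, 18.3 kcal/mol, is higher than that on the shift away from the group path, 15.6 kcal/mol. On the size of the separation, the blind forecast of 3.0 kcal/mol for the gap by which the shift away from the group path would lie below the other, both barriers taken in electronic energy above the reactant at its lowest located minimum at ωB97M-V/def2-TZVP//B3LYP-D3(BJ)/def2-SVP in the gas phase, came out 0.3 kcal/mol too large, which counts as a hit.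

What do the two saddle points look like? The optimised structure on the route to C8 has lengths of 1.83 Å for B6-C8 and 1.83 Å for B6-C5 at the transition state of the shift away from the group path. The bond orders are of Wiberg's kind, in the IAO basis, at B3LYP-D3(BJ)/def2-SVP. In these terms, B6-C8 has covered 52% of the way to its product bond order at the transition state of the shift away from the group path, and B6-C5 has covered 49% of the way to its product bond order. The route to C4 passes through a structure with lengths of 1.82 Å for B6-C4 and 1.87 Å for B6-C5 at the transition state of the shift onto the substituted carbon path. There, B6-C4 has covered 59% of the way to its product bond order, and B6-C5 has covered 54% of the way to its product bond order. As for the place of these structures along the way, the transition state is central in both paths.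

The verdict on the fork can now be stated: the shift away from the group path is favoured over the shift onto the substituted carbon path, of the paths computed. The barrier in electronic energy above the reactant at its lowest located minimum at ωB97M-V/def2-TZVP//B3LYP-D3(BJ)/def2-SVP in the gas phase of the shift onto the substituted carbon path lies 2.7 kcal/mol above that of the shift away from the group path.

Where do the two transition states differ? The bond that both routes break allows a direct comparison: B6-C5 at the transition state of the shift away from the group path, 1.83 Å, is shorter than that bond at the transition state of the shift onto the substituted carbon path, 1.87 Å. In bond order, the share of its change in bond order that B6-C5 has made at the transition state of the shift away from the group path, 49%, and that at the transition state of the shift onto the substituted carbon path, 54%, are about the same. The two products can be set side by side as well, and the reaction energy in electronic energy between the separate, relaxed molecules of the two sides at ωB97M-V/def2-TZVP//B3LYP-D3(BJ)/def2-SVP in the gas phase on the shift onto the substituted carbon path, 6.8 kcal/mol, is higher than that on the shift away from the group path, 2.6 kcal/mol. A further pair of barriers stands beside the pair already given: the barrier in electronic energy above the reactant at its lowest located minimum at B3LYP-D3(BJ)/def2-SVP in the gas phase on the shift onto the substituted carbon path, 18.9 kcal/mol, is higher than that on the shift away from the group path, 16.2 kcal/mol.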